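The bonds to make and break come straight off the labels in `C[Si](C)(C)[C-:8]([CH:5]=[CH2:2])[N+:4](C)=[CH2:1]>>C[Si](C)(C)[C:8]1=[CH:5][CH2:2][CH2:1][N:4]1C`. The step drawn here, read from left to right, is a 1,5-electrocyclisation of a C-vinyl azomethine ylide. C1-C2 is the one new bond, and it forms between the two ends of an open chain. No bond breaks outright; three bonds change order instead. N4-C1 drops to a single bond. C5-C2 drops to a single bond. C8-C5 rises to a double bond.

Now the reactant, for later me. The chain runs C1, N4, C8, C5, C2: five heavy atoms in a row. C1 is a methylene end, doubly bonded to N4. N4 carries the formal plus charge and a methyl group. C8 stands in the middle of the chain, with the formal minus charge and a trimethylsilyl group, and it has no hydrogen. C5 has one hydrogen and is doubly bonded to C2, the other methylene end. The two formal charges cancel, so the molecule is neutral overall. C8 is the one carbon of the chain that bears a substituent other than hydrogen. No hydrogen changes its atom in this step, and the methyl and trimethylsilyl groups stay where they are.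

What is new in the product is a five-membered ring of N4 and four carbons, closed by C1-C2. The ring has its double bond between C8 and C5, with the trimethylsilyl group on C8. N4 is now a neutral ring nitrogen bearing its methyl group, and the formal charges are gone.

The geometries come from B3LYP-D3(BJ)/def2-SVP; the barriers, electronic energies in the gas phase, count from the reactant at its lowest located minimum. This step's barrier reads 9.2 kcal/mol at B3LYP-D3(BJ)/def2-SVP and 9.6 kcal/mol at B3LYP-D3(BJ)/def2-TZVP, a move by +0.4 kcal/mol. Eight of ten of the 49 steps of its class computed alike show a move between +0.3 kcal/mol and +1.0 kcal/mol, with a median of +0.5 kcal/mol: this step lies inside that span. The class's median move, +0.5 kcal/mol, is small: what counts on a next step of this class computed alike is the allowance: the barrier at B3LYP-D3(BJ)/def2-SVP with the median added came within 0.5 kcal/mol of the barrier at B3LYP-D3(BJ)/def2-TZVP in eight of ten or more of these steps. This step's own sum, 9.7 kcal/mol, misses its barrier at B3LYP-D3(BJ)/def2-TZVP by 0.1 kcal/mol: within the allowance; with nothing added the two barriers lie 0.4 kcal/mol apart; this step is one of the 49 steps counted.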